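The groups on the reacting atoms can be read from the drawing: `COC[C@@H:7]([CH:3]=[CH2:2])[N+:6](C)(C)[O-:9]>>COC/[CH:7]=[CH:3]\[CH2:2][O:9][N:6](C)C`. As drawn, from left to right, this step is a [2,3]-Meisenheimer rearrangement of an allylic amine oxide. On the left, C7 carries a hydrogen, a methoxymethyl group, the vinyl group made up of C3 and C2, and the positively charged nitrogen N6, which also bears two methyl groups and the negatively charged oxygen O9. C7 is a stereocentre, C3 carries one hydrogen, and C2 is a methylene end. The reactant is neutral overall, with its two formal charges on the neighbouring atoms N6 and O9. On the right stands an open-chain, uncharged molecule: N6, with its two methyl groups, is linked through O9 to the methylene carbon C2, and C2 is attached to C3 of a carbon-carbon double bond whose other end, C7, carries the methoxymethyl group. C2-O9 forms as the new bond of the product, and C7-N6 breaks. C3-C7 rises to a double bond, and C2-C3 drops to a single bond. The drawing puts C2 and the methoxymethyl group cis across the C3-C7 double bond. C7, now a doubly bonded carbon with one hydrogen, is no stereocentre in the product, and both formal charges of the reactant are gone. The geometries come from B3LYP-D3(BJ)/def2-SVP and stay the same at both levels; the comparison is of electronic energies in the gas phase; a reaction energy is the difference between the reactant and the product, each at its lowest located minimum. From B3LYP-D3(BJ)/def2-SVP to ωB97M-V/def2-TZVP this step's reaction energy goes from -13.0 kcal/mol to -10.4 kcal/mol: a shift of +2.6 kcal/mol. Over 91 counted steps of this class, the shift has a median of +3.3 kcal/mol, eight of ten from +1.3 kcal/mol to +4.1 kcal/mol; this step is among those counted and lies inside that span. As to a further step of the class, the class's rule gives that step's reaction energy at ωB97M-V/def2-TZVP as the one at B3LYP-D3(BJ)/def2-SVP plus 3.3 kcal/mol, give or take 2.0 kcal/mol, that span's farthest reach from its median; the margin tells how well the one level can stand in for the other in this class, not how accurate either is; 2.0 kcal/mol of margin on a median of 3.3 kcal/mol is more than half: what carries to a further step is the direction of the shift more than its size. For this step the rule yields -13.0 kcal/mol plus 3.3 kcal/mol, that is -9.7 kcal/mol; the calculation at ωB97M-V/def2-TZVP has -10.4 kcal/mol, a gap of 0.7 kcal/mol, inside the margin; the rule aside, 2.6 kcal/mol separates the value at B3LYP-D3(BJ)/def2-SVP from the value at ωB97M-V/def2-TZVP.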